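A: Look at `[CH2:7]=[C:3]([CH2:4][N+:1](C)(C)[O-:8])C1CC1` and `[CH2:7]=[C:3]([CH2:4][N+:1](C)(C)[O-:8])C(=O)CC`. The central alkene carbon C3 carries the group that varies: a cyclopropyl ring in one member, a propanoyl group in the other. One neighbour of C3 is C4, a methylene bonded to the positively charged nitrogen N1. The other is C7, the terminal methylene of the alkene. N1 also bears the negatively charged oxygen O8.

B: And the change as drawn?

A: For the cyclopropyl member it is `C[N+:1](C)([CH2:4][C:3](C1CC1)=[CH2:7])[O-:8]>>C[N:1](C)[O:8][CH2:7][C:3](C1CC1)=[CH2:4]`. C7-O8 forms and C4-N1 breaks. C3-C4 rises to a double bond and C7-C3 drops to a single bond. The propanoyl member is drawn with the same changes.

B: So C3 keeps all its neighbours, and the varied group stands next to both carbons that change partner. What would one expect from the structures?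

A: The forecaster reasoned that the oxygen would attack C7 as a nucleophile. The forecaster expected the propanoyl carbonyl to make C7 electrophilic and to take up the incoming negative charge. The forecaster thought the cyclopropyl group a weak donor that would give C7 no such help. The forecaster concluded that the propanoyl member would have the lower barrier, and it guessed a size for the gap.

B: Here the level is ωB97M-V/def2-TZVP//B3LYP-D3(BJ)/def2-SVP in the gas phase, energies are told in electronic energy and a barrier is measured from the reactant at its lowest located minimum, save where something else is named. On the direction, the blind forecast that the propanoyl member would have the lower barrier holds: the barrier in electronic energy above the reactant at its lowest located minimum at ωB97M-V/def2-TZVP//B3LYP-D3(BJ)/def2-SVP in the gas phase for the cyclopropyl member, 23.7 kcal/mol, is higher than that for the propanoyl member, 17.3 kcal/mol. The blind forecast of 3.0 kcal/mol for the gap by which the propanoyl member would lie below the other, both barriers taken in electronic energy above the reactant at its lowest located minimum at ωB97M-V/def2-TZVP//B3LYP-D3(BJ)/def2-SVP in the gas phase, came out 3.4 kcal/mol too small.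

A: In the calculation, the barrier in electronic energy above the reactant at its lowest located minimum at ωB97M-V/def2-TZVP//B3LYP-D3(BJ)/def2-SVP in the gas phase of the cyclopropyl member lies 6.4 kcal/mol above that of the propanoyl member.

B: Now the transition states. Start with C7-O8, the new bond at the carbon next to the group.

A: By bond order is meant the Wiberg bond order in the IAO basis, by charge the IAO charge, at B3LYP-D3(BJ)/def2-SVP. Computed, the share of its change in bond order that C7-O8 has made at the transition state of the propanoyl member, 41%, is larger than that at the transition state of the cyclopropyl member, 32%.

B: And the bond that breaks, C4-N1?

A: There the share of its change in bond order that C4-N1 has made at the transition state of the cyclopropyl member, 62%, is larger than that at the transition state of the propanoyl member, 45%.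

B: How do the two bonds stand within each member?

A: At the transition state of the propanoyl member, C4-N1 and C7-O8 are about equally far along, and at the transition state of the cyclopropyl member, C7-O8 is less advanced than C4-N1. Along the path, the transition state is central in both members.

B: Where does the step end?

A: For the end of the step, the reaction energy in electronic energy between the reactant and the product, each at its lowest located minimum at ωB97M-V/def2-TZVP//B3LYP-D3(BJ)/def2-SVP in the gas phase for the propanoyl member, -10.6 kcal/mol, is higher than that for the cyclopropyl member, -12.2 kcal/mol.

B: What do the barriers look like at the geometry's own level?

A: The calculation has it that the barrier in electronic energy above the reactant at its lowest located minimum at B3LYP-D3(BJ)/def2-SVP in the gas phase for the cyclopropyl member, 13.1 kcal/mol, is higher than that for the propanoyl member, 10.0 kcal/mol.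

B: Which charges can we set side by side?

A: The two members are about the same in the charge on N1 and the charge on O8, all at the transition state. At the alkene end, the charge on C7 at the transition state of the cyclopropyl member, -0.21 e, is more negative than that at the transition state of the propanoyl member, -0.13 e. At the carbon losing nitrogen, the charge on C4 at the transition state of the cyclopropyl member, -0.26 e, is more negative than that at the transition state of the propanoyl member, -0.19 e.

B: Does the charge on C4 at the transition state go along with the barrier here?

A: In this pair the lower barrier in electronic energy above the reactant at its lowest located minimum at ωB97M-V/def2-TZVP//B3LYP-D3(BJ)/def2-SVP in the gas phase goes with the less negative charge on C4 at the transition state.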